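`CCCCc1n[c:3]([Cl:2])c(C(=O)O)n1Cc1ccc(-c2ccccc2-n2cnnn2)cc1.C1CC[NH:1]C1`

Let us look at the board. C3 sits in a five-membered ring with two nitrogens: it bears Cl2, one neighbour is a ring nitrogen, and the other neighbour is a ring carbon that carries the carboxylic acid. The partner is the pyrrolidine, a saturated five-membered ring whose nitrogen N1 bears H1. We write the step out: `CCCCc1n[c:3]([Cl:2])c(C(=O)O)n1Cc1ccc(-c2ccccc2-n2cnnn2)cc1.C1CC[NH:1]C1>>CCCCc1n[c:3]([NH+:1]2CCCC2)c(C(=O)O)n1Cc1ccc(-c2ccccc2-n2cnnn2)cc1.[Cl-:2]`. The reaction is an attack of a neutral amine on a heteroaryl carbon that bears chlorine. Reading across, C3-N1 forms and C3-Cl2 breaks. In the products N1 bears H1 and a formal positive charge, and the chlorine stands alone as chloride.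

What do we mean by the barrier of this step? How high is the saddle point, in which kind of energy, and from which zero do we count?

We fix our terms: gas-phase electronic energy is meant, and barriers count from the separated molecules, unless said otherwise. Geometries and energies were computed with OrbMol v2, a neural network potential. For this saddle point the calculation gives a barrier of 14.8 kcal/mol above the separated molecules, in electronic energy. Only one starting conformer was followed.

Now we trade the bare electronic energy for free energy. The same saddle point comes out with a barrier of 29.8 kcal/mol above the separated molecules, in free energy (298 K, 1 atm, low modes after Grimme). The treatment of low modes after Grimme gives each vibration an entropy between that of a harmonic oscillator and that of a free rotor, closer to the rotor the softer the vibration, while zero-point energy and enthalpy stay harmonic. Seen as a difference, the barrier, counted from the separated molecules, rises by 15.0 kcal/mol when free energy takes the place of electronic energy. Most of that rise is the price of joining two freely moving molecules into one.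

Next question: from where do we count? Two zeros are on offer for two partners, the molecules apart and the pair they form. On the second count we have a barrier of 21.3 kcal/mol above the complex of the two partners, in electronic energy. Counted from the complex of the two partners the barrier in electronic energy is 6.5 kcal/mol higher than counted from the separated molecules. Turning to free energy, the same count brings a barrier of 22.8 kcal/mol above the complex of the two partners, in free energy.

What remains is the product side. The step has a reaction energy that comes to -15.3 kcal/mol between the minima at the two ends of the path, where the products lie together as an ion pair (a count from the complex of the reactants, not from the separated molecules), in electronic energy. The potential was trained to reproduce ωB97M-V/def2-TZVPD. The numbers include one correction fitted to DFT on like steps: the energy of the saddle point was lowered by three tenths of a kcal/mol.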